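In the reaction `C=[N:8][C:5](=C)C.N[CH:6]=[O:7]>>C=[N:8][CH:6](N)[O:7][C:5](=C)C`, N8 carries a methylene end through a double bond and is joined to C5 through a single bond. C5 bears, besides N8, a methyl group and, through a double bond, a methylene end of its own. The partner is formamide: C6 is its carbonyl carbon, double-bonded to O7 and bearing an amino group and a hydrogen. The steps of its class are taken from two public data sets and computed anew: those in which the same pattern of bonds between the same elements forms, breaks and changes in order. Neither molecule contains a ring or a formal charge. Four atoms react: N8 and C5 from the one molecule, C6 and O7 from formamide. The carbon-nitrogen single bond C5-N8 breaks. N8-C6 forms, joining the nitrogen to the carbonyl carbon, and C5-O7 forms, joining the carbonyl oxygen to the carbon that has left nitrogen. C6-O7 drops to a single bond. At the saddle point the reacting atoms form a ring of four atoms, with N8, C6, O7 and C5 as its members. The methylene end on N8, the methyl group and methylene end on C5, and the amino group and hydrogen on C6 take no part in the bond changes; no hydrogen moves between atoms. The product is one open-chain molecule, and its new bonds are N8-C6 and C5-O7. C6 now bears N8, O7, the amino group and a hydrogen, all through single bonds. O7 links C6 to C5, and C5 bears O7 where it bore N8, with its methyl group and double-bonded methylene end in place. N8 bears C6 where it bore C5, and its double bond to the methylene end remains. Electronic energies in the gas phase, barriers from the separated molecules; both levels on geometries from B3LYP-D3(BJ)/def2-SVP. From M06-2X/def2-TZVP to ωB97M-V/def2-TZVP this step's barrier goes from 60.6 kcal/mol to 59.8 kcal/mol: by -0.8 kcal/mol. Over 121 steps of the class, computed alike, that change has a median of -1.0 kcal/mol; its middle eight tenths run from -2.4 kcal/mol to -0.1 kcal/mol: this step lies inside that span. In eight of ten or more of these steps the class's median, added to the barrier at M06-2X/def2-TZVP, gave the barrier at ωB97M-V/def2-TZVP to within 1.4 kcal/mol: on a next step of the class computed alike allow for that much. This step's own sum, 59.6 kcal/mol, misses its barrier at ωB97M-V/def2-TZVP by 0.2 kcal/mol: within the allowance; taken as it is, the barrier at M06-2X/def2-TZVP misses that at ωB97M-V/def2-TZVP by 0.8 kcal/mol; this step is one of the 121 steps counted.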